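Let us put both molecules on the board and read what is drawn. One partner is `[NH2:7][CH:5]=[CH2:4]`: a vinyl group whose inner carbon C5 carries an amino nitrogen, N7, and N7 holds the hydrogen H7. C4 is the methylene end of that double bond. The other partner is `C=N[C:6]#[N:1]`: a cyano group, C6 and N1, with C6 attached to the nitrogen of a methylene imine. The product is `[H]/[N:7]=[CH:5]/[CH2:4]/[C:6](N=C)=[N:1]\[H]`.

Comparing the two sides, we can list what must happen. C4-C6 forms. N1-H7 forms. N7-H7 breaks. In the drawings C4-C5 drops to a single bond, C5-N7 rises to a double bond, and the triple bond of the cyano group becomes a double bond. The six atoms H7, N7, C5, C4, C6 and N1 close a ring at the transition state.

What would one expect from the drawings alone? The forecaster reasoned that the amino group would push electron density toward C4 and that the imine substituent would make C6 electrophilic. It reasoned that carbon should reach for carbon at the outset, with positive charge expected to build on N7 and negative charge on N1. The forecaster thought that H7 would be released only once that charge separation had developed. It expected a single transition state but a path in two stages, carbon-carbon bonding and then the hop of the proton. Within the hop, the forecaster argued that N7-H7 would stretch before N1-H7 had meaningfully formed. The forecaster judged that the transition state would sit midway overall. On the height, the forecaster expected a price for a new carbon-carbon bond plus a proton relay through the ring.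

Now we walk the path, and we need two conventions. For what follows, energies are given in electronic energy at B3LYP-D3(BJ)/def2-SVP in the gas phase, unless something else is named, and a barrier is counted from the complex of the two partners. Also, the bond orders are of Wiberg's kind, in the IAO basis.

We begin near the reactant end and look at where the two carbons stand and where H7 sits between its two nitrogens: at 3% of the stretch of the path in which the bonds change the electronic energy at B3LYP-D3(BJ)/def2-SVP in the gas phase is 12.1 kcal/mol above the complex of the two partners, with C4-C6 at 2.44 Å (bond order 0.09), N1-H7 at 1.91 Å (0.07), N7-H7 at 1.03 Å (0.84).

Next we look at the same three contacts at the top of the profile. The calculation finds that the transition state lies at 53% of the stretch of the path in which the bonds change. There, at 53% of the stretch of the path in which the bonds change the electronic energy at B3LYP-D3(BJ)/def2-SVP in the gas phase is 23.0 kcal/mol above the complex of the two partners, with C4-C6 at 1.93 Å (bond order 0.49), N1-H7 at 1.51 Å (0.27), N7-H7 at 1.13 Å (0.63).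

How do the three changes compare at that point? The calculation says that C4-C6 is further along than N7-H7 at the transition state, and that at the transition state, N7-H7 and N1-H7 are about equally far along.

On the sequence of the two bonds to hydrogen: the blind forecast that N7-H7 would change before N1-H7 along the path does not hold: along the path N7-H7 and N1-H7 change together. On the shape of the path: the forecast that the path would run in two stages does not hold: the path runs in one stage. On the place of the saddle point: the forecast that the transition state would be central does not hold: judged by how far the bond changes have come, the transition state is early.

That leaves the height. The calculation gives a barrier of 23.0 kcal/mol in electronic energy above the complex of the two partners at B3LYP-D3(BJ)/def2-SVP in the gas phase. With the energy taken again on the same geometries, the calculation gives a barrier of 27.5 kcal/mol in electronic energy above the complex of the two partners at ωB97M-V/def2-TZVP//B3LYP-D3(BJ)/def2-SVP in the gas phase. On the height: the blind forecast of 23.0 kcal/mol for the barrier in electronic energy above the complex of the two partners at B3LYP-D3(BJ)/def2-SVP in the gas phase came out exactly right, which counts as a hit.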